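Bonds to make and break in `CC(=O)O[c:2]1nc[cH:7][n:3][n:1]1.COB(OC)[C:6]#[CH:8]>>COB(OC)[c:6]1[cH:7]cn[c:2](OC(C)=O)[cH:8]1.[N:3]#[N:1]`: C2-C8 and C7-C6 form, C2-N1 and N3-C7 break. The step drawn here, read from left to right, is a Diels-Alder reaction of a triazine or pyridazine with an alkyne in which dinitrogen leaves in the same kinetic step. From the saddle point the path followed at this level leads down to the aromatic ring and dinitrogen and passes the bicyclic adduct's geometry without stopping at a minimum.

Notes on what is drawn. The ring partner is `CC(=O)O[c:2]1nc[cH:7][n:3][n:1]1`, a six-membered ring of three carbons and three nitrogens. N1 and N3 are neighbours in it, with N1 bonded to C2 and N3 bonded to C7. The third nitrogen is bonded to C2 and to an unlabelled ring carbon bearing hydrogen, and that carbon is bonded to C7. C2 and C7 stand opposite each other in the ring. C2 carries an acetoxy group, attached through its single-bonded oxygen, and C7 carries a hydrogen. The alkyne is `[CH:8]#[C:6]B(OC)OC`, with C6 and C8 as its two triple-bonded carbons. C6 carries a boron bearing two methoxy groups, and C8 carries a hydrogen. The pairing as drawn joins the acetoxy-bearing carbon to the hydrogen-bearing end of the alkyne, and the hydrogen-bearing ring carbon to the boron-bearing end. N1 and N3 end up as `[N:3]#[N:1]`, joined by a triple bond. What is new in `COB(OC)[c:6]1[cH:7]cn[c:2](OC(C)=O)[cH:8]1` is a pyridine ring: it has lost N1 and N3 and gained C6 and C8, which now link C2 and C7. In that ring C2 bears the acetoxy group and sits next to the ring nitrogen, C6 bears the boron, and C7 and C8 each bear a hydrogen.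

In the steps of this class two molecules meet at the saddle point; either barrier is a height above the separated molecules; energies, harmonic frequencies and geometries are from B3LYP-D3(BJ)/def2-SVP, each gas ideal, 1 atm, 298.15 K. A Gibbs free energy of activation adds to the electronic barrier the changes in zero-point energy, thermal enthalpy and, times minus the temperature, entropy. This step's correction, +15.1 kcal/mol, is the barrier in free energy, 32.0 kcal/mol, less the electronic barrier, 16.9 kcal/mol. Two molecules become one unit at the saddle point, so free motion turns into vibration: the entropy term alone comes to +15.0 kcal/mol. 296 of this class's steps give a median correction of +14.1 kcal/mol; their middle four fifths span +12.9 kcal/mol to +15.4 kcal/mol; the step told here lies inside that range. The class's lesson for a further step: electronic barrier plus 14.1 kcal/mol for the barrier in free energy; a margin of 1.3 kcal/mol covered at least four in five counted steps. For this step the sum is 31.0 kcal/mol, the computed barrier 32.0 kcal/mol: a gap of 1.0 kcal/mol, inside the margin.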